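`c1csc(/[CH:1]=[CH:3]/[CH:6]=[CH2:4])c1.CO/[CH:5]=[CH:2]/C#N`

Start with the ring of six reacting atoms in which the bonds change: C1, C3, C6 and C4 of the diene `c1csc(/[CH:1]=[CH:3]/[CH:6]=[CH2:4])c1`, and C5 and C2 of the dienophile `CO/[CH:5]=[CH:2]/C#N`. What do you see on those atoms? C1 carries the thiophene ring and C4 is a methylene end, while C5 carries the methoxy group and C2 the cyano group.

Now, which atom bonds to which? You have two choices. In the ortho pairing, C4-C5 and C1-C2 form: `c1csc(/[CH:1]=[CH:3]/[CH:6]=[CH2:4])c1.CO/[CH:5]=[CH:2]/C#N>>CO[C@H:5]1[CH2:4][CH:6]=[CH:3][C@@H:1](c2cccs2)[C@@H:2]1C#N`. In the meta pairing, C4-C2 and C1-C5 form: `c1csc(/[CH:1]=[CH:3]/[CH:6]=[CH2:4])c1.CO/[CH:5]=[CH:2]/C#N>>CO[C@@H:5]1[C@H:1](c2cccs2)[CH:3]=[CH:6][CH2:4][C@H:2]1C#N`. Each pairing also goes by a second name, exo or endo, and that gives you four paths: exo ortho, exo meta, endo meta and endo ortho. Whichever you take, two bonds form and a ring closes. On every path C6-C3 rises to a double bond, and C4-C6 drops to a single bond, as do C3-C1 and C5-C2.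

That leaves you with two open questions. How far has each new bond come at each transition state? And how high is each barrier? One definition for the bonds and atoms: by bond order is meant the Wiberg bond order in the IAO basis, by charge the IAO charge, at B3LYP-D3(BJ)/def2-SVP.

Take the exo ortho path, which ends in `CO[C@H:5]1[CH2:4][CH:6]=[CH:3][C@@H:1](c2cccs2)[C@@H:2]1C#N`. C4-C5 has made 54% of its change in bond order at the transition state of the exo ortho path, and C1-C2 has made 24% of its change in bond order. What about the energy? Unless the sentence names something else, read every energy as electronic energy at ωB97M-V/def2-TZVP on geometries from B3LYP-D3(BJ)/def2-SVP in the gas phase and every barrier as measured from the separated molecules. This path has a barrier of 23.7 kcal/mol in electronic energy above the separated molecules at ωB97M-V/def2-TZVP//B3LYP-D3(BJ)/def2-SVP in the gas phase on the exo ortho path.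

Next comes the meta pairing in its exo form, ending in `CO[C@H:5]1[C@H:2](C#N)[CH2:4][CH:6]=[CH:3][C@H:1]1c1cccs1`. C4-C2 has made 45% of its change in bond order at the transition state of the exo meta path, and C1-C5 has made 38% of its change in bond order. For the energy, you now read a barrier of 26.0 kcal/mol in electronic energy above the separated molecules at ωB97M-V/def2-TZVP//B3LYP-D3(BJ)/def2-SVP in the gas phase on the exo meta path.

Keep the meta pairing and change the name to endo, and you arrive at `CO[C@@H:5]1[C@@H:2](C#N)[CH2:4][CH:6]=[CH:3][C@H:1]1c1cccs1`. C4-C2 has made 46% of its change in bond order at the transition state of the endo meta path, and C1-C5 has made 36% of its change in bond order. The calculation gives a barrier of 26.7 kcal/mol in electronic energy above the separated molecules at ωB97M-V/def2-TZVP//B3LYP-D3(BJ)/def2-SVP in the gas phase on the endo meta path.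

The fourth path, endo ortho, ends in `CO[C@@H:5]1[CH2:4][CH:6]=[CH:3][C@@H:1](c2cccs2)[C@H:2]1C#N`. C4-C5 has made 51% of its change in bond order at the transition state of the endo ortho path, and C1-C2 has made 29% of its change in bond order. Here you find a barrier of 25.2 kcal/mol in electronic energy above the separated molecules at ωB97M-V/def2-TZVP//B3LYP-D3(BJ)/def2-SVP in the gas phase on the endo ortho path.

So what is the verdict? The lowest barrier in electronic energy above the separated molecules at ωB97M-V/def2-TZVP//B3LYP-D3(BJ)/def2-SVP in the gas phase in the series is 23.7 kcal/mol, on the exo ortho path. Set the two ortho paths side by side: from the exo ortho path to the endo ortho path the barrier in electronic energy above the separated molecules at ωB97M-V/def2-TZVP//B3LYP-D3(BJ)/def2-SVP in the gas phase goes up by 1.5 kcal/mol, from 23.7 kcal/mol to 25.2 kcal/mol. The exo ortho path is favoured over the endo ortho path, of the paths computed. And the two meta paths? The barrier in electronic energy above the separated molecules at ωB97M-V/def2-TZVP//B3LYP-D3(BJ)/def2-SVP in the gas phase on the endo meta path, 26.7 kcal/mol, and that on the exo meta path, 26.0 kcal/mol, are about the same.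

What sets the transition states apart? Begin with the two new bonds on the ortho paths. At the transition state of the exo ortho path, C1-C2 is less advanced than C4-C5, and at the transition state of the endo ortho path, C1-C2 is less advanced than C4-C5. Where on its path does each transition state stand? The transition state of the exo ortho path is early, and the transition state of the endo ortho path is early. For the meta pairing, the transition state of the exo meta path is central, and the transition state of the endo meta path is central.

Now look at the charges on the two ends of the diene, taking the substituted end to begin with. In rising order of the charge on C1 at the transition state: the endo meta path, -0.14 e, and the exo meta path, -0.14 e, about the same; the endo ortho path, -0.10 e, and the exo ortho path, -0.10 e, about the same. Then turn to the methylene end. In rising order of the charge on C4 at the transition state: the endo ortho path, -0.27 e, and the exo ortho path, -0.26 e, about the same; the endo meta path, -0.23 e, and the exo meta path, -0.23 e, about the same. Does the charge on C4 at the transition state go with the barrier here?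

Among the four paths, in every pair that differs in both, the lower barrier in electronic energy above the separated molecules at ωB97M-V/def2-TZVP//B3LYP-D3(BJ)/def2-SVP in the gas phase goes with the more negative charge on C4 at the transition state; in one further pair the barrier differs though that charge does not.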